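Which groups sit on or next to the reacting atoms? The drawn structures answer that much: `O=C(Nc1cc(Br)c[c:1]c1OC[CH:8]=[CH2:5])c1ccc(CNc2ccncc2)cc1>>O=C(Nc1cc(Br)c[c:1]2c1OC[CH:8][CH2:5]2)c1ccc(CNc2ccncc2)cc1`. C1 is a ring carbon that carries the radical. The ring carbon beside it bears the ether oxygen, and a methylene group links that oxygen to C8, the inner alkene carbon. C5 is the terminal alkene carbon. The bromine and the amide nitrogen sit on other ring carbons.

Read left to right, the step is a six-membered ring closure by an aryl radical on an allyl group.

So C5-C1 must form, and C5-C8, a double bond in the reactant, turns into a single bond. In the product, C8 carries the radical.

What can be reasoned from the structures alone? The forecaster reasoned that aryl sigma radicals are very reactive and that turning the alkene pi bond into a carbon-carbon sigma bond should release a lot of energy. It reasoned that the transition state should be early, with a long forming bond. The forecaster judged attack at an unsubstituted terminal carbon to be easy. Against that, the short tether should make it hard for the radical orbital to reach the far alkene carbon. Twisting the ether oxygen out of conjugation with the ring should also cost some energy. The forecaster concluded that these costs would add to the barrier. It expected the tether to compress the geometry and to make the forming bond slightly shorter than in an unconstrained early addition.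

Which distances describe this step? The reactant has C5-C8 of length 1.32 Å at the path's start. The saddle point shows C5-C1 of length 2.32 Å at the transition state, along with C5-C8 of length 1.34 Å in the transition state. As to the forming bond, the guess of 2.31 Å for C5-C1 lay 0.01 Å too short. The product has C5-C1 at 1.51 Å in the path's last minimum, along with C5-C8 of length 1.48 Å at the product end of the path.

How high is the climb to that saddle point? For the energies, the zero is the path's first minimum, in gas-phase electronic energy. OrbMol v2 (a neural network potential) yielded the energies and geometries. This step carries a 7.3 kcal/mol barrier. The blind forecast of 8.5 kcal/mol for the barrier was 1.2 kcal/mol too high. The path began from one initial conformer.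

Where does the step finish? It closes with a -38.9 kcal/mol reaction energy from the first minimum to the last. The potential was fitted to ωB97M-V with def2-TZVPD.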